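`[RhH2+:5]<-1(<-[P:6](C)(C)C)(<-[CH:1](=[CH2:8]1)[C@H]1CC(C(O)=O)=C[C@@H](OC(C)C)[C@@H]1NC(=[O:2])C)(<-[P:3](C)(C)C)<-[OH:4]C`

On both sides of the step the six-membered ring keeps its carboxylic acid, its isopropyl ether, its acetamide group and its own carbon-carbon double bond, and Rh5 keeps one hydride throughout. The step runs as drawn: `[RhH2+:5]<-1(<-[P:6](C)(C)C)(<-[CH:1](=[CH2:8]1)[C@H]1CC(C(O)=O)=C[C@@H](OC(C)C)[C@@H]1NC(=[O:2])C)(<-[P:3](C)(C)C)<-[OH:4]C>>[RhH+:5](<-[P:6](C)(C)C)(<-[OH:4]C)([C@H:1]([C@@H]1[C@H]([C@H](OC(C)C)C=C(C1)C(=O)O)NC(=[O:2])C)[CH3:8])<-[P:3](C)(C)C`. The drawing shows an insertion of an alkene into one rhodium-hydrogen bond of a cationic dihydride. The ligands on Rh5 at the start include two trimethylphosphine ligands and methanol. Beside them sit that hydride, H5 and the side-on vinyl group C1-C8, whose C1 carries the ring. The neural network potential OrbMol v2 produced the energies and geometries. The whole carries a single positive charge overall, with no counterion. C8-H5 forms, and Rh5-H5 and Rh5-C8 pass into an agostic contact. The alkene starts lined up with the bond from Rh5 to H5, so no turn is in the barrier.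

The forecast was made with the kind of step, the drawing and a short note on the start in hand, and no number. The forecaster reasoned that the aligned alkene needed little reorganization, with H5 sliding onto C8 through a compact saddle point while C1 tightened onto Rh5. The positive charge, it was thought, made the alkene a good acceptor of hydride, and the compact, electron-rich phosphines kept the metal-hydrogen bond hydridic, which pointed to a low barrier. That barrier was still not taken as negligible, because C1 had to bond to the metal while carrying a bulky ring whose amide and ether groups crowded that side. The exchange of a pi bond and a metal-hydrogen bond for two sigma bonds looked favourable, yet the product lost a coordination site, and only partial recovery was foreseen from an agostic contact, from O2 approaching the metal or from hydrogen bonding through H4. The forecaster therefore settled on a moderately downhill step. The saddle point was pictured as early to central, with Rh5-H5 stretching only a little as the hydrogen stayed bridged to the metal.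

OrbMol v2 approximates ωB97M-V/def2-TZVPD, and a small network taught at that level on like steps corrected the electronic energies. Zero-point energy is not part of the electronic energies, and a hydrogen moves in this step. Counting starts at the starting minimum, with gas-phase electronic energy. The calculation yields a barrier of 2.5 kcal/mol. The barrier is that of a single initial conformer. For the barrier the forecast was 9.0 kcal/mol, 6.5 kcal/mol too high. The profile also carries 4.9 kcal/mol for the reverse step. In one direction, forward or back, the barrier is near the error of the method. The second minimum sits 2.4 kcal/mol below the first. For the end minus the start the guess was -7.0 kcal/mol, 4.6 kcal/mol too low.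

The geometry follows H5 on its way from Rh5 to C8. At the top of the barrier Rh5-H5 measures 1.62 Å; it is 1.57 Å in the starting form and 1.84 Å in the final form. For Rh5-H5 in the transition state the guess stood at 1.66 Å, 0.04 Å too long. Rh5-C8 passes from 2.28 Å through 2.24 Å at the top of the barrier to 2.32 Å. In the starting form C1-C8 is 1.38 Å, at the top of the barrier 1.42 Å, in the final form 1.50 Å. Rh5-C1 runs from 2.16 Å at the top of the barrier to 2.07 Å in the final form. Of the two phosphines, Rh5-P6 is 2.38 Å in the starting form, 2.33 Å at the top of the barrier and 2.23 Å in the final form, and Rh5-P3 is 2.28 Å in the starting form, 2.32 Å at the top of the barrier and 2.37 Å in the final form. In the final form C8-H5 measures 1.19 Å. It is not drawn, but at the end H5 and C8 are still held by Rh5, an agostic contact. The saddle-point length of C8-H5 is left out, as the method fixes it less well. O2 is the carbonyl oxygen of the acetamide, and H4 is the hydroxyl hydrogen of the methanol on Rh5. The contact H4···O2 is 1.7 Å at all three points. Forms with the ligands rearranged were not computed. Just this one step of the cycle was calculated.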